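`C[N+:5]([C-:1](c1ccco1)[CH:9]=[CH2:3])=[CH2:8]`

For the bonds to be made and broken, start at C8-C3 and read the drawing: `C[N+:5]([C-:1](c1ccco1)[CH:9]=[CH2:3])=[CH2:8]>>C[N:5]1[C:1](c2ccco2)=[CH:9][CH2:3][CH2:8]1`. As drawn, from left to right, this step is a 1,5-electrocyclisation of a C-vinyl azomethine ylide. The molecule on the left is open-chain and carries two formal charges on neighbouring atoms, plus on N5 and minus on C1. Its reacting atoms run in one unbranched line, C8, N5, C1, C9, C3, with a methylene group at each end. N5-C8 is drawn as a double bond, C1-C9 as a single bond and C9-C3 as a double bond. The molecule on the right carries no formal charge and is a five-membered ring with one nitrogen in it. The new bond is C8-C3, which joins the two methylene ends and closes that ring. It is the one bond that the drawing adds between atoms that were apart. N5-C8 drops to a single bond, and C9-C3 drops to a single bond as well, which leaves the second bond of each gone. C1-C9 rises to a double bond in the ring. At C1 sits a furan ring, joined through the carbon next to its oxygen, and at N5 sits a methyl group. C9 carries one hydrogen, while C3 and C8 carry two each. In this class one molecule becomes another; the level is B3LYP-D3(BJ)/def2-SVP in the gas phase, for geometries and harmonic frequencies too; the two reaction energies told here are taken between the reactant and the product, each at its lowest located minimum, as the product side's energy less the reactant side's; 298.15 K, every species an ideal gas at 1 atm. The electronic reaction energy of this step, -35.9 kcal/mol, becomes -33.4 kcal/mol in free energy: the correction amounts to +2.5 kcal/mol. The entropy term alone comes to +1.0 kcal/mol: as many molecules leave as entered, and what changes is mostly vibration; the remaining +1.5 kcal/mol of the correction comes from zero-point energy and thermal enthalpy. Class aside, over 14,077 computed steps in which one molecule becomes another, none larger than 26 non-hydrogen atoms, the middle one of the corrections is 0.0 kcal/mol; four in five stay between -1.7 kcal/mol and +2.8 kcal/mol; where no class is known, nothing is added to the electronic reaction energy; keep a margin of 2.8 kcal/mol. Among 124 counted steps of this class the median correction is +2.7 kcal/mol; +2.1 kcal/mol to +3.2 kcal/mol holds four in five; this step's own correction lies inside that range. On a further step of the class the estimate of the reaction energy in free energy is its electronic reaction energy plus 2.7 kcal/mol, give or take 0.6 kcal/mol, that range's farthest reach from its median; what the margin covers is the correction's spread, not the error of a reaction energy. This step by the coarser rule: -35.9 kcal/mol unchanged, against -33.4 kcal/mol from the calculation, a gap of 2.5 kcal/mol, inside that rule's margin of 2.8 kcal/mol. The class's rule on this step: -35.9 kcal/mol plus 2.7 kcal/mol gives -33.2 kcal/mol, 0.2 kcal/mol from the computed -33.4 kcal/mol, inside the class's margin of 0.6 kcal/mol; on this step the class's rule is the closer of the two.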